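Notes to self on this step, groups first: `Clc1cccc(/[CH:5]=[S+:2]/[O-:9])c1.CS[C:7]#[C:6]C>>CS[C:7]1=[C:6](C)[O:9][S:2][C@@H:5]1c1cccc(Cl)c1`. On the left, C5 carries one hydrogen and the chlorophenyl ring and is double-bonded to S2, which bears the formal positive charge, with the formal negative charge on O9. In the other reactant, C7 bears the methylthio group and C6 the methyl group, on either end of the triple bond. As drawn, from left to right, this step is a 1,3-dipolar cycloaddition of a sulfine (a thiocarbonyl oxide) to an alkyne. C5-C7 and O9-C6 are the new bonds, so a five-membered ring closes, holding O9, S2, C5, C7 and C6. C5-S2 drops to a single bond.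

How high should the climb be? The forecaster reasoned that the aryl ring must rotate out of full conjugation as C5 pyramidalizes. It thought this would cost a little and would keep the barrier up. It judged alkynes somewhat less reactive than the matching alkenes, since bending them would cost more. The forecaster reasoned that two new sigma bonds and a triple bond downgraded to a double bond should be strongly favourable. It argued that the weak sulfur-oxygen single bond in the ring would take some of that back, and that the dipole would lose its delocalized stabilization. It concluded that the step should run clearly downhill but not hugely so.

Barriers are counted from the separated molecules; unless something else is named they are given in electronic energy, in the gas phase, at ωB97M-V/def2-TZVP//B3LYP-D3(BJ)/def2-SVP. At the transition state the reacting atoms form a ring of five atoms, and the calculation puts that saddle point at a barrier of 16.5 kcal/mol in electronic energy above the separated molecules at ωB97M-V/def2-TZVP//B3LYP-D3(BJ)/def2-SVP in the gas phase. The blind forecast of 18.0 kcal/mol for the barrier in electronic energy above the separated molecules at ωB97M-V/def2-TZVP//B3LYP-D3(BJ)/def2-SVP in the gas phase came out 1.5 kcal/mol too high, which counts as a hit.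

Now the same saddle point in other kinds of energy. Zero-point energy brings it to a barrier of 17.6 kcal/mol in electronic energy with zero-point energy above the separated molecules at ωB97M-V/def2-TZVP//B3LYP-D3(BJ)/def2-SVP in the gas phase. Enthalpy comes next, with a barrier of 17.0 kcal/mol in enthalpy above the separated molecules at ωB97M-V/def2-TZVP//B3LYP-D3(BJ)/def2-SVP in the gas phase. The harmonic free energy reaches a barrier of 32.1 kcal/mol in free energy (harmonic, 1 atm) above the separated molecules at ωB97M-V/def2-TZVP//B3LYP-D3(BJ)/def2-SVP in the gas phase. Grimme's treatment of the low modes gives a barrier of 32.4 kcal/mol in free energy (low modes after Grimme, 1 atm) above the separated molecules at ωB97M-V/def2-TZVP//B3LYP-D3(BJ)/def2-SVP in the gas phase.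

For dissolved species the standard state is a fixed reference concentration of each species, on the molar scale, and for a gas it is a fixed reference pressure. On the molar scale the harmonic treatment stands at a barrier of 30.2 kcal/mol in free energy (harmonic, 1 M) above the separated molecules at ωB97M-V/def2-TZVP//B3LYP-D3(BJ)/def2-SVP in the gas phase.

Now keep the geometries and change the method. With the saddle point and the minima on both sides kept as optimised at B3LYP-D3(BJ)/def2-SVP, the barrier in electronic energy above the separated molecules in the gas phase comes to 7.0 kcal/mol at B3LYP-D3(BJ)/def2-SVP, 11.8 kcal/mol at M06-2X/6-311+G(d,p), 6.7 kcal/mol at PBE0-D3(BJ)/def2-SVP, 12.5 kcal/mol at ωB97X-D/def2-SVP and 16.5 kcal/mol at ωB97M-V/def2-TZVP.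

That leaves where the step leads. The minima show a reaction energy of -48.3 kcal/mol in electronic energy between the minima at the two ends of the path at ωB97M-V/def2-TZVP//B3LYP-D3(BJ)/def2-SVP in the gas phase. The relaxed molecules show a reaction energy of -55.7 kcal/mol in electronic energy between the separate, relaxed molecules of the two sides at ωB97M-V/def2-TZVP//B3LYP-D3(BJ)/def2-SVP in the gas phase. The blind forecast of -35.0 kcal/mol for the reaction energy in electronic energy between the separate, relaxed molecules of the two sides at ωB97M-V/def2-TZVP//B3LYP-D3(BJ)/def2-SVP in the gas phase came out 20.7 kcal/mol too high.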